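Which groups sit on and next to the reacting atoms of `CO[C:6]1=[C:9](C2CC2)[C@@H:7]2CC[C@H:1]1[C:5]2=[O:4]>>CO[C:6]1=[CH:1]CC[CH:7]=[C:9]1C1CC1.[C-:5]#[O+:4]`? As drawn, from left to right, this step is a cheletropic loss of carbon monoxide from a cyclic ketone to a diene.

The carbonyl carbon C5 bears O4 and is bonded to C1 and C7. C1 and C7 each bear one hydrogen and one methylene group, and these two methylene groups are bonded to each other. C1 is also bonded to C6, and C7 to C9. C6 bears a methoxy group and C9 a cyclopropyl group, and the drawn double bond joins C6 to C9.

What is the skeleton of the reactant? Three links join C1 and C7: C5 alone, the pair C6 and C9, and the pair of methylene groups. The reactant is therefore a bicyclic ketone. Leave out the carbonyl link, and a six-membered carbocycle remains.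

Which bonds change? Two bonds break: C7-C5 and C1-C5. C5 and O4 leave the skeleton as a separate molecule, carbon monoxide, `[C-:5]#[O+:4]`. C5-O4, a double bond in the ketone, is a triple bond in that molecule, which carries a formal negative charge on C5 and a formal positive charge on O4.

What is new in the remaining ring? C7-C9 rises to a double bond and C6-C1 rises to a double bond, while C9-C6 drops to a single bond. In the diene `CO[C:6]1=[CH:1]CC[CH:7]=[C:9]1C1CC1`, C1 and C7 are alkene carbons, each with its one hydrogen, and C6 and C9 keep the methoxy and cyclopropyl groups.

Geometries from B3LYP-D3(BJ)/def2-SVP; on them electronic energies in the gas phase, barriers from the reactant at its lowest located minimum. From B3LYP-D3(BJ)/def2-SVP to ωB97M-V/def2-TZVP this step's barrier goes from 34.2 kcal/mol to 37.8 kcal/mol: by +3.6 kcal/mol. Over 378 steps of the class, computed alike, that change has a median of +2.5 kcal/mol; its middle eight tenths run from +1.2 kcal/mol to +3.4 kcal/mol: this step lies over the upper end of that span. What to allow for on a next step of this class computed alike: 1.3 kcal/mol around the barrier at B3LYP-D3(BJ)/def2-SVP with the class's median added, as in eight of ten or more of these steps. Tried on this step: 36.7 kcal/mol expected, 37.8 kcal/mol found at ωB97M-V/def2-TZVP: off by 1.1 kcal/mol, inside the allowance.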